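`C[Si:1](C)(C)[CH2:9][C:7](C1CC1)=[O:3]>>C[Si:1](C)(C)[O:3][C:7](C1CC1)=[CH2:9]`

`C[Si:1](C)(C)[CH2:9][C:7](c1c(F)c(F)c(F)c(F)c1F)=[O:3]>>C[Si:1](C)(C)[O:3][C:7](c1c(F)c(F)c(F)c(F)c1F)=[CH2:9]`

Each of the two reactions drawn here, read from left to right, is a 1,3-shift of a silyl group from carbon to oxygen.

One group separates the two structures: the cyclopropyl member carries a cyclopropyl group on C7, and the pentafluorophenyl member carries a pentafluorophenyl group on that same carbon. The rest of the drawing is shared. Each starting material is a ketone with a trimethylsilyl group on the carbon beside the carbonyl. C7 is the carbonyl carbon, O3 is its oxygen, C9 is the methylene carbon, and Si1 is the silicon with its three methyl groups.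

In both members, a new bond Si1-O3 forms and Si1-C9 breaks. In the same step, C7-O3 drops to a single bond and C9-C7 rises to a double bond.

The cyclopropyl group is a three-membered carbon ring, joined through one ring carbon. The pentafluorophenyl group is a six-membered benzene ring, joined through one ring carbon, with a fluorine on each of the other five.

In either member, the varied group is bonded directly to C7. That carbon stands next to both O3 and C9, the two atoms where silicon arrives and leaves. The bond from C7 to the varied group is drawn the same on both sides of the arrow.

Each product is a silyl enol ether: C7 carries the varied group, a terminal methylene C9 and the oxygen O3, and O3 carries the trimethylsilyl group.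

Either member's barrier starts from the reactant at its lowest located minimum; the barriers are told at B3LYP-D3(BJ)/def2-SVP, in the gas phase, all of them; gaps of 1.0 kcal/mol or less are left uncalled; one set of geometries, from B3LYP-D3(BJ)/def2-SVP, serves both kinds of energy, and the harmonic frequencies come from there too; for the free energies every molecule counts as an ideal gas at 1 atm and 298.15 K.

In electronic energy the calculation gives 34.1 kcal/mol for the cyclopropyl member and 35.4 kcal/mol for the pentafluorophenyl member; the cyclopropyl member's is the lower by 1.3 kcal/mol.

In free energy one finds a barrier of 34.3 kcal/mol for the cyclopropyl member and of 34.9 kcal/mol for the pentafluorophenyl member; at 0.6 kcal/mol apart the two are too close to call.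

The barriers move by +0.2 kcal/mol for the cyclopropyl member and by -0.5 kcal/mol for the pentafluorophenyl member between electronic energy and free energy: the gap (the pentafluorophenyl member's barrier less the cyclopropyl member's) goes from +1.3 kcal/mol to +0.6 kcal/mol and so moves by 0.7 kcal/mol.

Taking the counted pairs of the class together, 196 pairs of 185 reactions, the same change of the kind of energy moves a barrier by 0.4 kcal/mol in the median and a pair's gap by 0.5 kcal/mol, sizes without sign; eight of ten gaps move by 0.9 kcal/mol or less; the order that is called in electronic energy, in 127 pairs, stands in free energy in 105, is turned round in none and is too close to call in 22; this pair is among those counted.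

Turning to a further pair of the class, the gap in free energy is usually found within 0.9 kcal/mol of the gap in electronic energy; a barrier by itself moves by 0.4 kcal/mol in the median, no further than a gap (0.5 kcal/mol); what is counted is how the change of the kind of energy carries through a pair, not the error of the harmonic treatment.

The gap of this pair moves by 0.7 kcal/mol, which lies within the 0.9 kcal/mol of eight in ten; the cyclopropyl member has the lower barrier in electronic energy; in free energy the two are too close to call.

How often such an estimate holds was counted on some computed cases of the class; for further cases it may hold less often.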